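In `[CH2:2]=[S+:6][O-:7].C[C:4]#[C:3]c1ccc([N+](=O)[O-])cc1>>C[C:4]1=[C:3](c2ccc([N+](=O)[O-])cc2)[O:7][S:6][CH2:2]1`, a methyl group sits on C4, a phenyl ring with a nitro group para to the alkyne sits on C3, and C2 carries two hydrogens. As drawn, from left to right, this step is a 1,3-dipolar cycloaddition of a sulfine (a thiocarbonyl oxide) to an alkyne.

What are the two molecules on the left? The sulfine is a chain of three heavy atoms: C2 is double-bonded to S6, and S6 is single-bonded to O7, with a formal positive charge on S6 and a formal negative charge on O7. The alkyne has a triple bond between C3 and C4, and these two carbons are the ones that react.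

What stands on the right? One molecule, with a ring of five atoms. The ring runs C2, C4, C3, O7, S6 and closes back on C2. S6 and O7 carry no formal charge in it.

Which bonds are new? Two bonds form: C2-C4 joins the methylene end of the sulfine to one alkyne carbon, and O7-C3 joins its oxygen to the other.

Which bonds are gone? No atom leaves its partner, and no bond breaks as drawn. C2-S6 drops to a single bond. C4-C3, triple on the left, is drawn double on the right.

What does that double bond carry? C3 holds O7 and the nitrophenyl ring, and C4 holds C2 and the methyl group, with no hydrogen on either carbon.

A reaction energy is the difference between the separate, relaxed molecules of the two sides; the comparison is of electronic energies in the gas phase; one set of geometries, optimised at B3LYP-D3(BJ)/def2-SVP, serves both levels.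

For this step the calculation gives a reaction energy of -61.0 kcal/mol at B3LYP-D3(BJ)/def2-SVP and of -49.0 kcal/mol at ωB97M-V/def2-TZVP; the shift is +12.0 kcal/mol.

Over 679 counted steps of this class, the median shift is +11.6 kcal/mol, with eight of ten between +9.0 kcal/mol and +13.7 kcal/mol; this step, one of those counted, lies inside that span.

As to a further step of the class, add 11.6 kcal/mol to the value at B3LYP-D3(BJ)/def2-SVP, and the result estimates its reaction energy at ωB97M-V/def2-TZVP, with a margin of 2.6 kcal/mol, that span's farthest reach from its median; that margin is on the change of level alone.

Applied to this step, the rule turns -61.0 kcal/mol into -49.4 kcal/mol (plus 11.6 kcal/mol); at ωB97M-V/def2-TZVP the calculation gives -49.0 kcal/mol, 0.4 kcal/mol away, inside the margin.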